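`C=C/[CH:9]=[CH:8]\[CH:2]=[CH:7]/[CH2:5]OC(C)C>>C=C[CH2:9]/[CH:8]=[CH:2]\[CH:7]=[CH:5]\OC(C)C`

`C=C/[CH:9]=[CH:8]\[CH:2]=[CH:7]/[CH2:5]c1ccoc1>>C=C[CH2:9]/[CH:8]=[CH:2]\[CH:7]=[CH:5]\c1ccoc1`

One class holds both reactions shown: taken from left to right as drawn, either one is a [1,5]-sigmatropic hydrogen shift.

Same in both reactions: an unbranched open chain of seven carbons, with a vinyl end attached to C9, then C8, C2 and C7 in sequence, and C5 at the other end carrying the one group that differs. Left-hand side of the isopropoxy member and of the 3-furyl member alike: the chain has double bonds at C8-C9 and C7-C2, and C5 is a saturated carbon bearing H5 and one further hydrogen. Right-hand side of each: C9 is a saturated carbon bearing the former H5, and C5 is a doubly bonded carbon with one hydrogen. The H5-C9 bond forms and the H5-C5 bond breaks. C5-C7 rises to a double bond, C2-C8 rises to a double bond, C7-C2 drops to a single bond, and C8-C9 drops to a single bond. The changed group: in the isopropoxy member, an isopropoxy group joined to C5 through its oxygen; in the 3-furyl member, a five-membered ring with one oxygen, joined to C5 through a ring carbon. On either side of either reaction, that group stands directly on C5, an atom whose bonds change.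

The structures of reactants and products were optimised once, at B3LYP-D3(BJ)/def2-SVP, and both levels use them; right-hand side less left-hand side, taken between the reactant and the product, each at its lowest located minimum: that is either member's reaction energy; reaction energies are ranked with their signs, the more negative being the lower, and not ranked at 1.0 kcal/mol or less apart; neither the kind of energy nor the medium changes: each number is an electronic reaction energy in the gas phase.

Taken at M06-2X/def2-TZVP, the reaction energy is -2.5 kcal/mol in the isopropoxy member's case and -0.3 kcal/mol in the 3-furyl member's: the isopropoxy member is lower in reaction energy by 2.2 kcal/mol.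

At ωB97M-V/def2-TZVP the reaction energy of the isopropoxy member is -2.7 kcal/mol and that of the 3-furyl member -0.3 kcal/mol; the difference comes to 2.4 kcal/mol, and the lower value belongs to the isopropoxy member.

On paper, the 3-furyl member's reaction forwards and the isopropoxy member's backwards add up to an exchange, whose energy is the 3-furyl member's reaction energy less the isopropoxy member's.

The isopropoxy member's reaction energy shifts by -0.2 kcal/mol between M06-2X/def2-TZVP and ωB97M-V/def2-TZVP; the 3-furyl member's shifts by 0.0 kcal/mol; the difference between the two changes by 0.2 kcal/mol, from +2.2 kcal/mol to +2.4 kcal/mol.

In this class, where 243 pairs of 139 reactions are counted, one reaction energy shifts by 0.6 kcal/mol and a pair's difference by 0.2 kcal/mol (median sizes); in eight pairs out of ten the difference changes by 0.6 kcal/mol at most; of 125 pairs with a lower member at M06-2X/def2-TZVP, that member is still the lower at ωB97M-V/def2-TZVP in 118, the other one in none, and the call is too close in 7; the pairs counted for the class include this pair.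

In the case of one more pair from this class, carry the difference at M06-2X/def2-TZVP over unchanged; eight times out of ten the difference at ωB97M-V/def2-TZVP lies within 0.6 kcal/mol of that; the lower member stays the lower in 118 of 125 pairs that can be ranked; single reaction energies are shifted at least twice as much, 0.6 kcal/mol against 0.2 kcal/mol in the median; the accuracy of either level is not what these counts test.

This pair: a change of 0.2 kcal/mol in the difference, within the 0.6 kcal/mol that covers eight pairs in ten; the isopropoxy member stays the lower member, at M06-2X/def2-TZVP and at ωB97M-V/def2-TZVP.

How often such an estimate holds was counted on some computed cases of the class; for further cases it may hold less often.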